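Start with the groups that flank the bond from the ring nitrogen to the benzene ring in this pyrrole acid: `c1[c:1]([CH3:4])[c:2]([cH:3]cc1)-[n:10]1[c:7](C(F)([F:6])F)c(C(=O)O)c[c:5]1[CH3:9]`. That bond, N10-C2, is the moving part. Next to the axis, C5 bears a methyl group, C7 bears a trifluoromethyl group, C1 bears a methyl group and C3 bears a hydrogen. No bond forms or breaks: this is the passage of two linked aromatic rings through a common plane. Going through the plane brings C5 past C3 and C7 past C1. A neural network potential named OrbMol v2 produced energies and structures.

Working from the drawing alone, the forecaster started the rings nearly perpendicular, reasoning that every flanking position except C3 was occupied and that twisting took the groups away from one another. The nitrogen lone pair was already committed to the five-membered ring, so conjugation with the benzene ring looked too weak to pull the rings towards planarity, and the uneven tolyl side suggested a slight tilt. For the passage through the plane, the forecaster judged the meeting of the C5 methyl with the C3 hydrogen a moderate cost and the drive of the trifluoromethyl group into the C1 methyl the dominant clash. Relief was pictured as splayed exocyclic bonds, a bent N10-C2 bond, slight puckering of the rings, and rotation of the trifluoromethyl and methyl groups to mesh. The wide exterior angles of the five-membered ring seemed to hold the flanking groups further apart than in a comparable biaryl of six-membered rings, which took something off the barrier. Even so, a large group passing a methyl while a methyl passed a hydrogen pointed to a heavy cost. The distant carboxylic acid was given only a small buttressing role.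

Barriers start from the first minimum, in gas-phase electronic energy, if nothing else is said. The calculation gave a climb of 38.6 kcal/mol in electronic energy to the saddle point, and with it a barrier of 41.1 kcal/mol in free energy at 298 K, low modes after Grimme. The barrier belongs to one starting conformer. The forecast of 32.0 kcal/mol for the barrier in electronic energy proved 6.6 kcal/mol too low. The potential imitates ωB97M-V in def2-TZVPD. The end minus the start comes to 0.0 kcal/mol in electronic energy, and the two count as level. In free energy at 298 K the end lies at 0.1 kcal/mol against the start.

Now for the geometry along the path. At the top the twist of one ring against the other comes to 17°; it is about 85° at the outset and about 80° at the finish. For the twist at the start the guess, 85°, equals what was computed. At the top the torsion C5-N10-C2-C1 comes to 178°. Then come the contacts at each edge of the ring pair. On the edge where C5 faces C3, the closest contact at the top is H9···H3 at 1.94 Å. Where C7 passes C1, the nearest approach is F6···H4 at 2.16 Å. The bond itself and its neighbouring angle complete the picture. At the outset N10-C2 is 1.44 Å, at the top 1.46 Å, at the finish 1.44 Å. The angle C7-N10-C2 is 129° at the outset, 129° at the top and 128° at the finish. Only this passage was computed, not the one that brings C5 past C1.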